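Start with who sits where in `COc1ccc([C:4]#[N+:6][CH2-:5])cc1.FC(F)(F)[C:1]#[CH:3]>>COc1ccc([C:4]2=[N:6][CH2:5][C:1](C(F)(F)F)=[CH:3]2)cc1`. The first partner, `COc1ccc([C:4]#[N+:6][CH2-:5])cc1`, is the same in all four members. The methoxyphenyl ring hangs on C4, N6 stands next to C4 and carries the formal plus charge, and C5, bonded to N6, is a methylene end with the formal minus charge. The other partner, here `FC(F)(F)[C:1]#[CH:3]`, is a terminal alkyne. C3 carries a hydrogen in every member, and C1 carries the group that changes.

Two bonds form, C4-C3 and C5-C1, and C3-C1 and C4-N6 each go from a triple to a double bond as drawn. So the methylene end C5 becomes bonded to the carbon that bears the group, and C4, with its methoxyphenyl ring, becomes bonded to the carbon that bears the hydrogen. The product, `COc1ccc(C2=NCC(C(F)(F)F)=C2)cc1` in the trifluoromethyl case, has a five-membered ring holding one nitrogen.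

The group that varies therefore sits directly on a reacting atom. Four alkynes go in: `[CH:3]#[C:1]C(F)(F)F` with trifluoromethyl, `[CH:3]#[C:1]C` with methyl, `[CH:3]#[C:1]CC` with ethyl and `[CH:3]#[C:1]SC` with methylthio. In three of them C1 is bonded to carbon, and in the methylthio member it is bonded to sulfur. The trifluoromethyl group has three fluorines on the atom next to C1, while methyl and ethyl are plain groups of carbon and hydrogen that differ by one methylene unit.

Before any energy, the forecaster judged the four alkynes from the drawings alone. The forecaster reasoned that the barrier would depend chiefly on how low the empty orbital of the alkyne would lie. It expected the trifluoromethyl member to have the lowest barrier by a clear margin because that group should pull the empty orbital down sharply. The methylthio member should sit below methyl and ethyl but above trifluoromethyl because sulfur should also lower that orbital. The forecaster thought that methyl and ethyl would be weak donors that would raise the orbital slightly. It judged that ethyl would be marginally the stronger donor and that ethyl would land just above methyl with only a small gap.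

The energies need a frame. Energies are given in electronic energy at ωB97M-V/def2-TZVP//B3LYP-D3(BJ)/def2-SVP in the gas phase, unless something else is named, and a barrier is counted from the separated molecules.

Now the four barriers. The blind forecast that the barriers would rise in the order the trifluoromethyl member, the methylthio member, the methyl member and the ethyl member holds as far as the calculation tells them apart: in rising order of the barrier in electronic energy above the separated molecules at ωB97M-V/def2-TZVP//B3LYP-D3(BJ)/def2-SVP in the gas phase: the trifluoromethyl member, 1.4 kcal/mol; the methylthio member, 5.2 kcal/mol; the ethyl member, 10.0 kcal/mol, and the methyl member, 10.6 kcal/mol, about the same. The whole series spans a range of 9.2 kcal/mol between the lowest and the highest value of the barrier in electronic energy above the separated molecules at ωB97M-V/def2-TZVP//B3LYP-D3(BJ)/def2-SVP in the gas phase in the series.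

Now the reaction energies. In rising order of the reaction energy in electronic energy between the separate, relaxed molecules of the two sides at ωB97M-V/def2-TZVP//B3LYP-D3(BJ)/def2-SVP in the gas phase: the trifluoromethyl member, -103.1 kcal/mol; the methylthio member, -98.9 kcal/mol; the ethyl member, -95.4 kcal/mol, and the methyl member, -94.9 kcal/mol, about the same. Does the reaction energy go along with the barrier here?

Among the four members, in every pair that differs in both, the lower barrier in electronic energy above the separated molecules at ωB97M-V/def2-TZVP//B3LYP-D3(BJ)/def2-SVP in the gas phase goes with the lower reaction energy between the separate, relaxed molecules of the two sides.

Next comes the saddle point itself. For this part, the bond orders are of Wiberg's kind, in the IAO basis and the charges are IAO charges, at B3LYP-D3(BJ)/def2-SVP. The transition state is early in all four members.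

Start with the distance C4-C3 in each member. In rising order of the length of C4-C3 at the transition state: the methylthio member, 2.39 Å; the methyl member, 2.44 Å, and the ethyl member, 2.45 Å, about the same; the trifluoromethyl member, 2.51 Å. Then the partner bond, C5-C1. In rising order of the length of C5-C1 at the transition state: the ethyl member, 2.50 Å, and the methyl member, 2.50 Å, about the same; the trifluoromethyl member, 2.56 Å; the methylthio member, 2.65 Å. Does the C5-C1 distance at the transition state go along with the barrier?

Among the four members, in four of the five pairs that differ in both, the lower barrier in electronic energy above the separated molecules at ωB97M-V/def2-TZVP//B3LYP-D3(BJ)/def2-SVP in the gas phase goes with the longer C5-C1 distance at the transition state, in the other one with the shorter.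

Inside one member, the two new bonds can also be set side by side. C5-C1 and C4-C3 are about equally far along at the transition state of the methyl member, and C5-C1 and C4-C3 are about equally far along at the transition state of the ethyl member. C4-C3 at the transition state of the trifluoromethyl member, 2.51 Å, is shorter than C5-C1, 2.56 Å, and C4-C3 at the transition state of the methylthio member, 2.39 Å, is shorter than C5-C1, 2.65 Å.

Last come the charges on the two alkyne carbons. In rising order of the charge on C3 at the transition state: the methylthio member, -0.26 e, and the ethyl member, -0.25 e, and the methyl member, -0.25 e, about the same; the trifluoromethyl member, -0.17 e. In rising order of the charge on C1 at the transition state: the methylthio member, -0.25 e; the trifluoromethyl member, -0.14 e; the ethyl member, -0.07 e, and the methyl member, -0.06 e, about the same. Does the charge on C1 at the transition state go along with the barrier?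

Among the four members, in four of the five pairs that differ in both, the lower barrier in electronic energy above the separated molecules at ωB97M-V/def2-TZVP//B3LYP-D3(BJ)/def2-SVP in the gas phase goes with the more negative charge on C1 at the transition state, in the other one with the less negative.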